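Which bonds have to be made and broken, by atom label, in `FC(F)(F)c1cccc([C:7]([CH:5]=[C:4]=[O:2])=[O:6])c1.[CH2:10]=[O:3]>>FC(F)(F)c1cccc([C:7]2=[CH:5][C:4](=[O:2])[O:3][CH2:10][O:6]2)c1`?

The step drawn here, read from left to right, is a [4+2] cycloaddition of an alpha-oxoketene with a carbonyl compound to a 1,3-dioxin-4-one.

What is new on the product side? Two bonds form. O6-C10 joins the ketone oxygen of the aryl compound to the carbon of formaldehyde, and C4-O3 joins the ketene carbon to the oxygen of formaldehyde.

What is gone? No bond breaks, and three double bonds are lost as double bonds. C10-O3 drops to a single bond, O6-C7 drops to a single bond, and C5-C4 drops to a single bond. C7-C5 rises to a double bond.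

What is each molecule on the left? The larger reactant is the ketene `[O:2]=[C:4]=[CH:5][C:7](=[O:6])c1cccc(C(F)(F)F)c1`. C4 has double bonds to C5 and to O2 and carries no hydrogen. C5 carries one hydrogen and links C4 to the ketone carbon C7. C7 bears O6 and a phenyl ring, and a trifluoromethyl group stands on that ring meta to C7. The smaller reactant is formaldehyde, `[CH2:10]=[O:3]`, whose carbon C10 carries two hydrogens.

What is the molecule on the right? The product `[O:2]=[C:4]1[CH:5]=[C:7](c2cccc(C(F)(F)F)c2)[O:6][CH2:10][O:3]1` is a single molecule with a six-membered ring, and the ring atoms run C7, C5, C4, O3, C10, O6. C4 is a carbonyl carbon with O2 outside the ring. C10 is a methylene group between two ring oxygens, O3 and O6. C5 carries its hydrogen as a ring alkene carbon, and C7, its partner in that double bond, carries the aryl ring.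

The geometries come from B3LYP-D3(BJ)/def2-SVP and stay the same at both levels; by reaction energy is meant the difference between the separate, relaxed molecules of the two sides; all energies are electronic energies in the gas phase.

This step's reaction energy reads -37.9 kcal/mol at B3LYP-D3(BJ)/def2-SVP and -31.1 kcal/mol at B3LYP-D3(BJ)/def2-TZVP; that is a shift of +6.8 kcal/mol.

For this class (473 counted steps), the shift has a median of +7.6 kcal/mol, eight of ten from +6.4 kcal/mol to +9.2 kcal/mol; this step, one of those counted, lies inside that span.

With a further step of this class in hand, the reaction energy at B3LYP-D3(BJ)/def2-TZVP is estimated as the one at B3LYP-D3(BJ)/def2-SVP plus 7.6 kcal/mol, allowing 1.6 kcal/mol, as far as that span reaches from the median; what the margin covers is the shift's spread among the counted steps, not the error of either level.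

For this step the rule yields -37.9 kcal/mol plus 7.6 kcal/mol, that is -30.3 kcal/mol, where B3LYP-D3(BJ)/def2-TZVP gives -31.1 kcal/mol, a gap of 0.8 kcal/mol, inside the margin.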